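`c1ccc([CH:7]=[N+:3]=[N-:9])cc1.CN(C)[C:1]#[N:2]`

A phenyl ring and one hydrogen sit on C7 of the diazo compound `c1ccc([CH:7]=[N+:3]=[N-:9])cc1`, and C7 is doubly bonded to N3. N3 bears a formal positive charge and is doubly bonded to the terminal N9, which bears a formal negative charge and carries no further group. In the nitrile `CN(C)[C:1]#[N:2]`, a dimethylamino group sits on C1, and C1 is triply bonded to the terminal N2, which also carries no further group.

What does the step join? It is drawn as `c1ccc([CH:7]=[N+:3]=[N-:9])cc1.CN(C)[C:1]#[N:2]>>CN(C)[C:1]1=[N:2][N:9]=[N:3][C@H:7]1c1ccccc1`. The step drawn here, read from left to right, is a 1,3-dipolar cycloaddition of a diazo compound to a nitrile.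

Which bonds are new? Two bonds form. C7-C1 links the carbon of the diazo compound to the carbon of the nitrile, and N9-N2 links the terminal nitrogen of one molecule to the terminal nitrogen of the other.

What becomes of the bonds already present? C7-N3 drops to a single bond. C1-N2, a triple bond in the nitrile, is drawn as a double bond in the product. N9-N3 is drawn as a double bond on both sides of the arrow.

What shape do the reacting atoms take at the saddle point? There they form a ring of five atoms.

What is new in the product? It holds a five-membered ring of C1, N2, N9, N3 and C7, and it carries no formal charges. C7 now bears hydrogen, the phenyl ring, N3 and C1, and it is a stereocentre. C1 bears the dimethylamino group, N2 and C7.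

Geometries from B3LYP-D3(BJ)/def2-SVP; on them electronic energies in the gas phase, barriers from the separated molecules. +2.7 kcal/mol: by so much this step's barrier moves from B3LYP-D3(BJ)/def2-SVP, 19.7 kcal/mol, to B3LYP-D3(BJ)/def2-TZVP, 22.4 kcal/mol. That move has a median of +3.2 kcal/mol in its class (47 steps computed alike) and runs from +2.3 kcal/mol to +7.0 kcal/mol in eight of ten: this step lies inside that span. The barrier at B3LYP-D3(BJ)/def2-SVP with the class's median added came within 3.8 kcal/mol of the barrier at B3LYP-D3(BJ)/def2-TZVP in eight of ten or more of these steps: allow for as much on a next step of the class. On this step itself 19.7 kcal/mol with the median added gives 22.9 kcal/mol, 0.5 kcal/mol from the 22.4 kcal/mol at B3LYP-D3(BJ)/def2-TZVP: within that allowance; with nothing added the two barriers lie 2.7 kcal/mol apart; this step is itself among the 47 steps counted.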